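`C[N+:9](=[CH2:2])[N-:4]C(=O)C(F)(F)F.FC(F)C[C:6]#[CH:7]>>C[N:9]1[CH2:2][C:6](CC(F)F)=[CH:7][N:4]1C(=O)C(F)(F)F`

`CCC(=O)[N-:4][N+:9](C)=[CH2:2].FC(F)C[C:6]#[CH:7]>>CCC(=O)[N:4]1[N:9](C)[CH2:2][C:6](CC(F)F)=[CH:7]1`

Each of the two reactions drawn here, read from left to right, is a 1,3-dipolar cycloaddition of an azomethine imine to an alkyne.

The alkyne is common to the trifluoromethyl member and the ethyl member: a terminal alkyne in which C7 carries hydrogen and C6 carries a methylene group joined to a carbon with two fluorine atoms and one hydrogen. The three-atom unit that meets it has the same skeleton in both. In this unit C2 is a methylene carbon doubly bonded to N9, N9 carries a methyl group and a formal positive charge, and N4, bonded to N9, carries a formal negative charge and an acyl group. Two bonds form in each reaction: C2-C6 forms and N4-C7 forms. C2-N9 drops to a single bond, and the triple bond C6-C7 drops to a double bond. The bond between the two nitrogens stays in place. The one changed group belongs to the acyl substituent on N4: a trifluoromethyl group in the trifluoromethyl member, an ethyl group in the ethyl member. This group stands on the carbonyl carbon. That carbon is bonded to N4, an atom that gains a bond, and the changed group lies one bond beyond it. Each product is a neutral ring of five atoms with two adjacent nitrogens, a methyl group on N9, the acyl substituent on N4, and the fluorinated side chain on C6.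

Both levels use one set of geometries, optimised at B3LYP-D3(BJ)/def2-SVP; which barrier is the lower is said only for gaps over 1.0 kcal/mol; both members' barriers are counted from the separated molecules; all barriers here are electronic energies in the gas phase. The trifluoromethyl member's barrier stands at 5.3 kcal/mol and the ethyl member's at 6.9 kcal/mol at B3LYP-D3(BJ)/def2-SVP; the trifluoromethyl member's is the lower by 1.6 kcal/mol. At B3LYP-D3(BJ)/def2-TZVP one finds a barrier of 11.0 kcal/mol for the trifluoromethyl member and of 11.5 kcal/mol for the ethyl member: 0.5 kcal/mol apart, and so too close to call. Between B3LYP-D3(BJ)/def2-SVP and B3LYP-D3(BJ)/def2-TZVP the two barriers move by +5.7 kcal/mol (the trifluoromethyl member) and +4.6 kcal/mol (the ethyl member); the gap between the two, counted as the ethyl member's barrier less the trifluoromethyl member's, changes from +1.6 kcal/mol to +0.5 kcal/mol, by 1.1 kcal/mol. Across 150 counted pairs of 171 reactions in this class, the sizes of the moves have these medians: 4.1 kcal/mol for a barrier, 0.2 kcal/mol for a gap; for eight of ten gaps the move is 0.7 kcal/mol or less; of the 104 pairs whose gap is called at B3LYP-D3(BJ)/def2-SVP, the order at B3LYP-D3(BJ)/def2-TZVP is the same in 94, the reverse in 1 and too close to call in 9; the class's count takes in this pair too. If a further pair of this class is in question, the gap at B3LYP-D3(BJ)/def2-SVP stands for the gap at B3LYP-D3(BJ)/def2-TZVP, give or take 0.7 kcal/mol in eight cases of ten; against a gap's 0.2 kcal/mol, a barrier's own median move is 4.1 kcal/mol: twice as much or more; none of these numbers says how accurate either level is. This pair's own move of the gap, 1.1 kcal/mol, lies beyond the 0.7 kcal/mol that covers eight cases of ten; the pair's order, called at B3LYP-D3(BJ)/def2-SVP, comes too close to call at B3LYP-D3(BJ)/def2-TZVP.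

How often such an estimate holds was counted on some computed cases of the class; for further cases it may hold less often.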